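`ClC(Cl)(Cl)[C:4](=[NH:2])[O:7][CH2:1]/[CH:9]=[CH:8]/c1ccc(Br)cc1`

N2-C8 has to be made and O7-C1 has to be broken in `ClC(Cl)(Cl)[C:4](=[NH:2])[O:7][CH2:1]/[CH:9]=[CH:8]/c1ccc(Br)cc1>>ClC(Cl)(Cl)[C:4]([NH:2][C@H:8](c1ccc(Br)cc1)[CH:9]=[CH2:1])=[O:7]`. The step drawn here, read from left to right, is a [3,3]-sigmatropic rearrangement of an allylic imidate to an amide (the Overman type).

Start with the reactant. C4 is the imidate carbon: it carries a trichloromethyl group, a double bond to N2 and a single bond to O7. N2 bears one hydrogen and is bonded to no other heavy atom. O7 links C4 to C1, a methylene carbon, and C1 is joined to C9. C9 and C8 share the carbon-carbon double bond, drawn trans, and each of them bears one hydrogen. C8 also carries a benzene ring with a bromine para to the ring carbon attached to C8. The bonds to the three chlorines and to the bromine stay as they are in the drawn product.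

Read the reacting atoms as a chain: N2, C4, O7, C1, C9, C8. The step joins the two ends of that chain and cuts it at its middle bond, O7-C1. At the saddle point these reacting atoms form a ring of six atoms, a chair. On the oxygen side, C4-O7 rises to a double bond and N2-C4 drops to a single bond. On the carbon side, C1-C9 rises to a double bond and C9-C8 drops to a single bond.

The product has the new bond N2-C8. N2 now bears C4, C8 and its hydrogen, and C4 is a carbonyl carbon that keeps the trichloromethyl group. C8 is now a stereocentre, drawn as one configuration, bearing N2, its hydrogen, the bromophenyl ring and C9. C9 and C1 form a terminal vinyl group.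

Electronic energies in the gas phase, barriers from the reactant at its lowest located minimum; both levels on geometries from B3LYP-D3(BJ)/def2-SVP. 38.0 kcal/mol at M06-2X/def2-TZVP, 35.1 kcal/mol at ωB97M-V/def2-TZVP: this step's barrier moves by -2.9 kcal/mol between the two. In its class, 122 steps computed alike, the same change comes to -2.0 kcal/mol in the median and to between -3.0 kcal/mol and -1.3 kcal/mol in eight of ten: this step lies inside that span. What to allow for on a next step of this class computed alike: 1.0 kcal/mol around the barrier at M06-2X/def2-TZVP with the class's median added, as in eight of ten or more of these steps. For this step the sum is 36.0 kcal/mol and the barrier at ωB97M-V/def2-TZVP 35.1 kcal/mol: 0.9 kcal/mol apart, within the allowance; taken as it is, the barrier at M06-2X/def2-TZVP misses that at ωB97M-V/def2-TZVP by 2.9 kcal/mol; this step is itself among the 122 steps counted.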